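Which groups sit on the reacting atoms? The reaction as drawn is `O=[N+]([O-])[C@H:6]1[CH:9]=[N:7][CH2:3]1>>O=[N+]([O-])/[CH:6]=[CH:9]\[N:7]=[CH2:3]`. C6 carries the nitro group and one hydrogen, C9 carries one hydrogen, and C3 is a methylene carbon. N7 carries no hydrogen and no group, and stands between C9 and C3. The nitro group is drawn with a plus charge on its nitrogen and a minus charge on one oxygen, and both structures are neutral overall.

What kind of ring is this? The reactant is a four-membered ring of three carbons and one nitrogen. Going round it from C6, one meets C9, then N7, then C3, and C3 closes back onto C6. The double bond of the ring lies between C9 and N7, and every other ring bond is single. C6 is drawn as a stereocentre in the reactant, and in the product it is a doubly bonded carbon.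

What has to change to reach the product? The product is an open chain, so one ring bond has to go. C6-C3 breaks. C6-C9 rises to a double bond, N7-C3 rises to a double bond, and C9-N7 drops to a single bond. One bond breaks, none forms, and the remaining changes are a shift of double bonds along the four ring atoms. The nitro group stands on C6 on both sides of the arrow, and every hydrogen stays on its atom.

What does the chain look like? It runs from the nitro group through C6, C9 and N7 to the methylene end at C3. The double bond between C6 and C9 is drawn cis, with the nitro group and N7 on the same side of it.

How high is the saddle point that joins these two structures?

Energies are electronic, at B3LYP-D3(BJ)/def2-SVP; the barrier is counted from the minimum at the reactant end of the path; each number in a solvent rests on single points at the gas-phase geometries and is set against the gas phase; 0.5 kcal/mol or less counts as about the same. The calculation gives this ring opening a barrier of 35.1 kcal/mol in the gas phase.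

In the conductor-like model acetonitrile lowers the barrier by 0.6 kcal/mol and toluene lowers it by 0.3 kcal/mol: the second counts as about the same as in the gas phase. In SMD acetonitrile raises the barrier by 0.4 kcal/mol and toluene raises it by 0.4 kcal/mol: both count as about the same as in the gas phase. Between the conductor-like model and SMD the barrier differs most for acetonitrile: by 1.0 kcal/mol, SMD's being the higher.

By charge is meant the IAO charge. The labelled atoms are the four ring atoms as drawn, C6, C9, N7 and C3: C6-C3 breaks, C6-C9 and N7-C3 rise to double bonds, and C9-N7 drops to a single bond. Signs aside, the labelled atoms bear about as much charge at the transition state as at the reactant end of the path. In every 100 steps computed alike whose labelled atoms bear about as much charge, signs aside, at the transition state, acetonitrile in the conductor-like model lowers the barrier in 51, raises it in 16 and leaves it about the same in 33: this step belongs to the 51 with the lower barrier; in SMD acetonitrile leaves this step's barrier about the same.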